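Here is the step on the board: `C/[C:6](C[N:7](C)[CH:4]=O)=[CH:5]\N>>C[C:6]1([CH:5](N)[CH:4]=O)C[N:7]1C`. The forecaster pictured an acyl shift across the alkene, with the formyl carbon C4 passing from N7 to C5. We go through the drawing with that thought, atom by atom. C4 is the formyl carbon on N7, C5 carries the amino group, and C6 carries a methyl group and the methylene carbon that leads back to N7. Going across the arrow, C4-C5 forms, N7-C6 forms, N7-C4 breaks, and C6-C5 drops to a single bond. The drawn product holds a three-membered ring of one nitrogen and two carbons.

The forecaster reasoned that breaking N7-C4 would cost the stabilisation of the amide. It argued that a ring of four reacting atoms would force poor orbital alignment. It reasoned that the step would be clearly uphill, since the product would gain a three-membered ring and, as it mistakenly supposed, lose the conjugation of the enamine with the formamide; in fact the saturated methylene carbon separates those two groups, so each is conjugated only within itself. The forecaster concluded that the transition state should be late, toward the product. The forecaster expected a short N7-C6 at that point and a stretched N7-C4 that would still be intact. The forecaster judged the barrier by analogy with four-centre acyl migrations, and it expected the same range here.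

We turn to the calculation, and the level is ωB97M-V/def2-TZVP//B3LYP-D3(BJ)/def2-SVP in the gas phase and the energies are given in electronic energy, unless something else is named; a barrier is counted from the minimum at the reactant end of the path. How high is the climb? The barrier in electronic energy above the minimum at the reactant end of the path in the gas phase, always with the saddle point and the minima on both sides as optimised at B3LYP-D3(BJ)/def2-SVP, comes to 74.6 kcal/mol at B3LYP-D3(BJ)/def2-SVP, 74.4 kcal/mol at M06-2X/def2-TZVP and 72.4 kcal/mol at ωB97M-V/def2-TZVP. The blind forecast of 45.0 kcal/mol for the barrier in electronic energy above the minimum at the reactant end of the path at ωB97M-V/def2-TZVP//B3LYP-D3(BJ)/def2-SVP in the gas phase was 27.4 kcal/mol too low. The balance of the whole step comes out as a 28.6 kcal/mol reaction energy in electronic energy between the minima at the two ends of the path at ωB97M-V/def2-TZVP//B3LYP-D3(BJ)/def2-SVP in the gas phase.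

Now the distances, and N7-C6 comes next. The optimised structures have N7-C6 measuring 1.47 Å at the product end of the path and N7-C6 measuring 1.87 Å at the transition state. The forecast of 1.90 Å for N7-C6 was 0.03 Å too long, which counts as a hit. The old amide link is the other bond at nitrogen. Here we start from N7-C4 measuring 1.36 Å at the reactant end of the path and arrive at N7-C4 measuring 1.57 Å at the transition state. The forecast of 2.00 Å for N7-C4 was 0.43 Å too long. The remaining distance belongs to the carbon-carbon bond, where we find C4-C5 measuring 1.79 Å, against C4-C5 measuring 1.53 Å at the product end of the path.

To follow the electrons and the progress of each bond, we fix our terms: by bond order is meant the Wiberg bond order in the IAO basis, by charge the IAO charge, at B3LYP-D3(BJ)/def2-SVP. Take the alkene carbon that receives nitrogen, and write down C6 with a charge of -0.10 e at the reactant end of the path and C6 with a charge of 0.15 e at the transition state. Its neighbour goes beside it on the board, C5 with a charge of -0.02 e at the reactant end of the path and C5 with a charge of -0.10 e at the transition state. For the bonds themselves, the computed structure carries a bond order of 0.62 for C4-C5, a bond order of 0.45 for N7-C6 and a bond order of 0.77 for N7-C4. The old double bond stands at a bond order of 1.15 for C6-C5. How far has each bond come? C4-C5 has made 66% of its change in bond order; N7-C6 has made 47% of its change in bond order; N7-C4 has made 39% of its change in bond order. On average the three forming and breaking bonds stand at 51% of their change in bond order. The blind forecast that the transition state would be late does not hold: the transition state is central.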